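At the reactant end of the path there are two separate molecules, each bonded just as drawn: the nitrile ylide `[CH:6]#[N+:9][CH2-:2]` and the alkyne `CC[C:1]#[CH:4]`. The step as drawn is `[CH:6]#[N+:9][CH2-:2].CC[C:1]#[CH:4]>>CC[C:1]1=[CH:4][CH:6]=[N:9][CH2:2]1`. The step drawn here, read from left to right, is a 1,3-dipolar cycloaddition of a nitrile ylide to an alkyne.

In the nitrile ylide, C6 carries one hydrogen and a triple bond to N9, and N9 is bonded to the methylene end C2. N9 bears the plus charge and C2 the minus charge. In the alkyne, C4 is the end carbon with its hydrogen, and C1 bears the ethyl group. Two bonds form, C6-C4 and C2-C1, and none is drawn as breaking. C2 ends up bonded to C1, so the ethyl group lands on the ring carbon next to the methylene carbon. The drawn product has a five-membered ring with one nitrogen in it and no formal charge. In it, C1 and C4 share a double bond, and so do C6 and N9. What I want from the calculation is three things: the height of the climb, where its top stands, and how the two new bonds keep time.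

Unless the sentence names something else, read every energy as electronic energy at B3LYP-D3(BJ)/def2-SVP in the gas phase and every barrier as measured from the complex of the two partners. By bond order is meant the Wiberg bond order in the IAO basis, by charge the IAO charge.

How high is the climb to that ring? The calculation finds a barrier of 11.8 kcal/mol above the complex of the two partners, in electronic energy at B3LYP-D3(BJ)/def2-SVP in the gas phase. A second method gives a barrier of 13.5 kcal/mol above the complex of the two partners, in electronic energy at ωB97M-V/def2-TZVP//B3LYP-D3(BJ)/def2-SVP in the gas phase.

Where does the transition state lie? The transition state comes at 26% of the stretch of the path in which the bonds change. How far have the two forming bonds come by then? The two forming bonds have made 20% of their change in bond order at the transition state, on average: by that measure (under 40% early, over 60% late) it is early; where it lies on the way, in per cent of the stretch, is another measure.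

Along the path the bonds change in one stage. Do C6-C4 and C2-C1 change together or one after the other? Along the path C2-C1 and C6-C4 change together. At what point on the path is each of C6-C4 and C2-C1 midway through its change? C6-C4 has made half of its change by 50% of the stretch of the path in which the bonds change, and C2-C1 has made half of its change by 47% of that stretch.

The atoms to watch are C6 and C4 on one side and C2 and C1 on the other. Once 49% of the stretch of the path in which the bonds change lies behind, the electronic energy at B3LYP-D3(BJ)/def2-SVP in the gas phase has come to 1.8 kcal/mol above the complex of the two partners; C6-C4 measures 2.18 Å (bond order 0.54), C2-C1 measures 2.19 Å (0.53). Stay with the same two pairs of atoms, C6 with C4 and C2 with C1. Once 96% of that stretch lies behind, the energy has come to -70.9 kcal/mol; C6-C4 measures 1.62 Å (bond order 1.02), C2-C1 measures 1.65 Å (0.95).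

At 96% of that stretch the path is not yet at its end: the energy there lies 17.6 kcal/mol above the minimum at the product end of the path. For the whole step, the calculation gives a reaction energy of -88.5 kcal/mol between the minima at the two ends of the path, in electronic energy at B3LYP-D3(BJ)/def2-SVP in the gas phase.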